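`O=C[C:9]([CH:2]=[CH2:3])=[CH2:8].C[C:4](c1ccco1)=[S:6]`

What does a 2-furyl group, set in the place of a phenyl group on C4, do to the closure of a six-membered ring from a diene and a carbon-sulfur double bond? The 2-furyl reaction is drawn as `O=C[C:9]([CH:2]=[CH2:3])=[CH2:8].C[C:4](c1ccco1)=[S:6]>>C[C@:4]1(c2ccco2)[CH2:3][CH:2]=[C:9](C=O)[CH2:8][S:6]1`. The phenyl member has `C[C:4](=[S:6])c1ccccc1` as the partner of the same diene, `[CH2:3]=[CH:2][C:9](=[CH2:8])C=O`, and nothing else differs. Two bonds form: C3-C4 joins one methylene end of the diene to the thiocarbonyl carbon, and C8-S6 joins the other methylene end to sulfur. Within the new ring, C2-C9 rises to a double bond, and C2-C3, C8-C9 and C4-S6 drop to single bonds. The varied group sits on C4, an atom that gains a bond, and S6 is bonded directly to that atom. How high is the barrier in each member? What happens at the transition state to the new bond at C4, and what happens to the one at S6, one atom further off?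

What follows is electronic energy at ωB97M-V/def2-TZVP on geometries from B3LYP-D3(BJ)/def2-SVP in the gas phase, with each barrier counted from the separated molecules, wherever nothing else is named. In the calculation, from the 2-furyl member to the phenyl member the barrier in electronic energy above the separated molecules at ωB97M-V/def2-TZVP//B3LYP-D3(BJ)/def2-SVP in the gas phase goes up by 3.2 kcal/mol, from 7.1 kcal/mol to 10.3 kcal/mol.

The bond orders are of Wiberg's kind, in the IAO basis and the charges are IAO charges, at B3LYP-D3(BJ)/def2-SVP. The varied group stands on C4, and the inquiry turns to the new bond at that atom. C3-C4 at the transition state of the 2-furyl member, 2.52 Å, is shorter than that bond at the transition state of the phenyl member, 2.58 Å. The other new bond closes on sulfur. There, C8-S6 at the transition state of the phenyl member, 2.12 Å, is longer than that bond at the transition state of the 2-furyl member, 2.01 Å. Each member can then be read on its own. At the transition state of the 2-furyl member, C8-S6 is further along than C3-C4, and C8-S6 is further along than C3-C4 at the transition state of the phenyl member. As for the position along the path, the transition state is central in both members.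

The two thiocarbonyl atoms come next. On the carbon, the charge on C4 at the transition state of the 2-furyl member, -0.08 e, is more negative than that at the transition state of the phenyl member, -0.05 e. On the sulfur, the charge on S6 at the transition state of the phenyl member, 0.04 e, is more negative than that at the transition state of the 2-furyl member, 0.08 e. At the diene's two methylene ends, the two members are about the same in the charge on C3 and the charge on C8, all at the transition state.

The step ends in the ring as drawn, and the reaction energy in electronic energy between the separate, relaxed molecules of the two sides at ωB97M-V/def2-TZVP//B3LYP-D3(BJ)/def2-SVP in the gas phase for the phenyl member, -43.2 kcal/mol, is lower than that for the 2-furyl member, -41.4 kcal/mol. The geometries carry barriers of their own: the barrier in electronic energy above the separated molecules at B3LYP-D3(BJ)/def2-SVP in the gas phase for the phenyl member, 2.6 kcal/mol, is higher than that for the 2-furyl member, 0.6 kcal/mol.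

Does the C8-S6 distance at the transition state go along with the barrier in this pair?

In this pair the lower barrier in electronic energy above the separated molecules at ωB97M-V/def2-TZVP//B3LYP-D3(BJ)/def2-SVP in the gas phase goes with the shorter C8-S6 distance at the transition state.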